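`CC[C:8]#[N+:9][S-:4].C/[CH:6]=[N:7]/c1ccccc1`

The bonds to make are C8-N7 and S4-C6, and I read them off `CC[C:8]#[N+:9][S-:4].C/[CH:6]=[N:7]/c1ccccc1>>CC[C:8]1=[N:9][S:4][C@@H:6](C)[N:7]1c1ccccc1`. I have no bond to break. N7-C6 drops to a single bond. C8-N9 is drawn triple on the left and double on the right. I check the connections on the left: C8 is bonded to N9, N9 is bonded to S4, and C6 is double-bonded to N7. The formal charges are a minus on S4 and a plus on N9, and the product is drawn with neither. C6 keeps its methyl group, N7 its phenyl group and C8 its ethyl group. The product holds a five-membered ring. C8-N7 closes one side of that ring and S4-C6 closes the other.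

The step drawn here, read from left to right, is a 1,3-dipolar cycloaddition of a nitrile sulfide to an imine.

Now the open part. How high is the barrier of this step? From which zero do I count it? Does zero-point energy move the number? Does enthalpy? Where does free energy put it, and what do the low modes and the standard state do?

I fix my terms before I answer: here the level is ωB97M-V/def2-TZVP//B3LYP-D3(BJ)/def2-SVP in the gas phase, energies are told in electronic energy and a barrier is measured from the separated molecules, save where something else is named. The saddle point stands at a barrier that comes to 1.5 kcal/mol above the separated molecules, in electronic energy at ωB97M-V/def2-TZVP//B3LYP-D3(BJ)/def2-SVP in the gas phase. That is my starting value, and I write it down. Now I move the zero. From that new start, the same saddle point has a barrier that comes to 14.0 kcal/mol above the complex of the two partners, in electronic energy at ωB97M-V/def2-TZVP//B3LYP-D3(BJ)/def2-SVP in the gas phase.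

I work through the kinds of energy now, one at a time. I add the vibrational ground state, and the step shows a barrier that comes to 2.8 kcal/mol above the separated molecules, in electronic energy with zero-point energy at ωB97M-V/def2-TZVP//B3LYP-D3(BJ)/def2-SVP in the gas phase. Enthalpy is my next stop, with a barrier that comes to 2.2 kcal/mol above the separated molecules, in enthalpy at ωB97M-V/def2-TZVP//B3LYP-D3(BJ)/def2-SVP in the gas phase. Free energy comes next, in its plain harmonic form, and the step has a barrier that comes to 16.1 kcal/mol above the separated molecules, in free energy (harmonic, 1 atm) at ωB97M-V/def2-TZVP//B3LYP-D3(BJ)/def2-SVP in the gas phase. The low modes get their own treatment now, and I note a barrier that comes to 17.0 kcal/mol above the separated molecules, in free energy (low modes after Grimme, 1 atm) at ωB97M-V/def2-TZVP//B3LYP-D3(BJ)/def2-SVP in the gas phase.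

One term remains. The standard state of a free energy for a dissolved species is the fixed concentration at which that species is counted. I switch the harmonic value over, and the step has a barrier that comes to 14.2 kcal/mol above the separated molecules, in free energy (harmonic, 1 M) at ωB97M-V/def2-TZVP//B3LYP-D3(BJ)/def2-SVP in the gas phase. I make the same switch on the low-mode value, and I arrive at a barrier that comes to 15.1 kcal/mol above the separated molecules, in free energy (low modes after Grimme, 1 M) at ωB97M-V/def2-TZVP//B3LYP-D3(BJ)/def2-SVP in the gas phase.

That leaves the place where the step leads. The step delivers a reaction energy of -32.3 kcal/mol between the minima at the two ends of the path, in electronic energy at ωB97M-V/def2-TZVP//B3LYP-D3(BJ)/def2-SVP in the gas phase. The calculation also gives a reaction energy of -25.5 kcal/mol between the minima at the two ends of the path, in electronic energy at B3LYP-D3(BJ)/def2-SVP in the gas phase.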